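The bonds to be made and broken come first, and you read them by their atom labels off this reaction: `Fc1c(F)c(F)c(-[c:2]2nc[cH:4][n:3][n:7]2)c(F)c1F.C1CC1[C:1]#[CH:8]>>Fc1c(F)c(F)c(-[c:2]2nc[cH:4][c:1](C3CC3)[cH:8]2)c(F)c1F.[N:3]#[N:7]`. The step drawn here, read from left to right, is a Diels-Alder reaction of a triazine or pyridazine with an alkyne in which dinitrogen leaves in the same kinetic step. From the saddle point the path followed at this level leads down to the aromatic ring and dinitrogen and passes the bicyclic adduct's geometry without stopping at a minimum.

Start with the new bonds: C2-C8 forms, and C4-C1 forms in the same step. Which bonds are gone on the product side? C2-N7 breaks, and N3-C4 breaks. Now, what do these labels sit on? On the left you have two molecules. One is a triazine, a six-membered aromatic ring whose atoms run from C2 to an unlabelled nitrogen, an unlabelled carbon, C4, N3, N7 and back to C2. The other is an alkyne, with C1 and C8 joined by a triple bond.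

What sits at the reacting atoms? C2 carries a pentafluorophenyl group, a benzene ring with five fluorine atoms on it. C4 carries one hydrogen. C1 carries a cyclopropyl group, a three-membered carbon ring, and the terminal carbon C8 carries one hydrogen. You can now see which atoms each new bond joins: C2-C8 links the aryl-bearing ring carbon to the terminal alkyne carbon, and C4-C1 links the other reacting ring carbon to the alkyne carbon with the cyclopropyl group.

And on the right? Again you have two molecules. One is a pyridine, in which C8 and C1 stand in the six-membered ring where N7 and N3 stood, and C8-C1 is a ring bond. Its one nitrogen is the unlabelled atom bonded to C2. The other is dinitrogen, with N3 and N7 joined by a triple bond.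

The two levels differ in how the energy is computed, not in the structures: the geometries are those of B3LYP-D3(BJ)/def2-SVP; each reaction energy is taken between the separate, relaxed molecules of the two sides; all energies are electronic energies in the gas phase. For this step the calculation gives a reaction energy of -97.7 kcal/mol at B3LYP/def2-SVP and of -101.6 kcal/mol at B3LYP-D3(BJ)/def2-SVP; the shift is -3.9 kcal/mol. In this class, with 156 steps counted, the shift has a median of -3.9 kcal/mol, eight of ten from -5.6 kcal/mol to -2.8 kcal/mol; among those counted, this step lies inside that span. With a further step of this class in hand, the class's rule gives that step's reaction energy at B3LYP-D3(BJ)/def2-SVP as the one at B3LYP/def2-SVP less 3.9 kcal/mol, give or take 1.7 kcal/mol, as far as that span reaches from the median; the margin tells how well the one level can stand in for the other in this class, not how accurate either is. Worked on this step, -97.7 kcal/mol less 3.9 kcal/mol makes -101.6 kcal/mol: the value at B3LYP-D3(BJ)/def2-SVP, to the tenth.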